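The question: in the reaction `CN(C)C(=O)C[CH2:8][C:5](=O)[N:6]=[N+:3]=[N-:7]>>CN(C)C(=O)C[CH2:8][N:6]=[C:5]=O.[N:3]#[N:7]`, which bonds change, and how high is the barrier of the step?

C5 is the carbonyl carbon of an acyl azide. It bears the carbonyl oxygen, the methylene carbon C8 and the azide nitrogen N6. C8 is joined to a second methylene carbon, and that carbon bears the dimethylamide group, which is drawn the same on both sides of the arrow. The azide is a chain of three nitrogens, N6, N3 and N7, drawn with a double bond between each neighbouring pair, a formal positive charge on N3 and a formal negative charge on N7.

Now the right-hand side. C8 stands on N6, and C5 holds N6 and the oxygen alone, each by a double bond, so the main product is the isocyanate `CN(C)C(=O)CCN=C=O`. N3 and N7 leave as dinitrogen, `N#N`.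

Setting the two sides against each other gives the changes. C8-C5 breaks and C8-N6 forms: C8 moves from carbon to nitrogen and takes its whole chain with it. N6-N3 breaks. C5-N6 rises to a double bond. N3-N7 rises to a triple bond, the bond of dinitrogen. N6 has two neighbours on each side of the arrow: C5 and N3 on the left, C5 and C8 on the right. The formal charges of the azide are gone on the right, where every atom is neutral as drawn.

The height of the barrier cannot be read off a drawing, and the calculation supplies it.

Energies are electronic, at B3LYP-D3(BJ)/def2-SVP; the barrier is counted from the minimum at the reactant end of the path; each number in a solvent rests on single points at the gas-phase geometries and is set against the gas phase; 0.5 kcal/mol or less counts as about the same.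

The calculation finds a barrier of 34.7 kcal/mol in the gas phase.

With the conductor-like model, acetonitrile lowers the barrier by 0.5 kcal/mol; toluene lowers it by 0.3 kcal/mol: both count as about the same as in the gas phase.

With SMD, acetonitrile lowers the barrier by 0.1 kcal/mol; toluene leaves it unchanged to the tenth of a kcal/mol: both count as about the same as in the gas phase.

The conductor-like model and SMD lie within 0.5 kcal/mol of each other in the barrier, for each solvent.

By charge is meant the IAO charge.

The labelled atoms are the methylene carbon C8, the carbonyl carbon C5 and the azide nitrogens N6, N3 and N7; at them C8-N6 forms, C8-C5 and N6-N3 break, C5-N6 rises to a double bond and N3-N7 rises to a triple bond.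

The labelled atoms bear 0.40 e less charge, whatever its sign, at the transition state than at the reactant end of the path.

Of every 100 steps computed alike whose labelled atoms bear over 0.10 e less charge, signs aside, at the transition state, acetonitrile in the conductor-like model lowers the barrier in 31, leaves it about the same in 37 and raises it in 32: this step is one of the 37 with about the same barrier; in SMD acetonitrile leaves this step's barrier about the same. On the same geometries the more reliable ωB97M-V/def2-TZVP gives this step a gas-phase barrier of 26.6 kcal/mol.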